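`CO[B:9](OC)[CH2:4][C:7](c1cccc(Cl)c1)=[O:1]`

Boron B9 carries two methoxy groups and is bonded to the methylene carbon C4. C4 is joined to the carbonyl carbon C7, which also bears the double-bonded oxygen O1 and a chlorophenyl ring. In the reactant, B9 and O1 stand at the two ends of the chain B9, C4, C7, O1, with no bond between them. As drawn, the step reads `CO[B:9](OC)[CH2:4][C:7](c1cccc(Cl)c1)=[O:1]>>CO[B:9](OC)[O:1][C:7](c1cccc(Cl)c1)=[CH2:4]`. As drawn, from left to right, this step is a 1,3-shift of boron from carbon to oxygen in an alpha-boryl ketone. On the right of the drawing, B9 sits on O1 and C4 has become a terminal methylene carbon on C7. The two methoxy groups and the chlorophenyl ring stay where they are on both sides. B9-O1 forms and B9-C4 breaks, while C7-O1 drops to a single bond and C4-C7 rises to a double bond.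

The forecaster reasoned that boron would remain electrophilic despite the two methoxy groups. From the structures one would expect the path to begin with O1 leaning toward B9. That contact should make boron tetracoordinate and push electron density out of B9-C4. The forecaster concluded that B9-C4 would lengthen and break only after this coordination had developed. The path should thus run in two stages through one transition state. The forecaster argued that the strong new boron-oxygen bond would make the step downhill. That should place the transition state roughly midway along the path. The forecaster assumed that the methoxy groups would raise the cost of coordination. It reasoned that the adjacent atoms would reach the four-membered arrangement easily, and it guessed a figure for the barrier from these two points.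

The path can now be followed from its reactant end. By bond order is meant the Wiberg bond order in the IAO basis. What follows is electronic energy at B3LYP-D3(BJ)/def2-SVP in the gas phase wherever nothing else is named, with each barrier counted from the minimum at the reactant end of the path. At B9 the two bonds to watch are those to O1 and C4: 1% into the stretch of the path in which the bonds change, the electronic energy at B3LYP-D3(BJ)/def2-SVP in the gas phase stands at 12.4 kcal/mol above the minimum at the reactant end of the path; B9-O1 is 2.26 Å long (bond order 0.10), B9-C4 is 1.61 Å long (0.89).

Where does the transition state lie? The transition state lies at 42% of the stretch of the path in which the bonds change. The blind forecast that the transition state would be central holds: judged by how far the bond changes have come at the transition state, 54% on average (under 40% early, over 60% late), the transition state is central; the per cent of the stretch says where it lies on the way, which is another measure.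

How high is the climb to it? The calculation gives a barrier in electronic energy above the minimum at the reactant end of the path at ωB97M-V/def2-TZVP//B3LYP-D3(BJ)/def2-SVP in the gas phase that comes to 26.8 kcal/mol. Beside it stands a barrier in electronic energy above the minimum at the reactant end of the path at B3LYP-D3(BJ)/def2-SVP in the gas phase that comes to 29.2 kcal/mol. The blind forecast of 18.0 kcal/mol for the barrier in electronic energy above the minimum at the reactant end of the path at B3LYP-D3(BJ)/def2-SVP in the gas phase came out 11.2 kcal/mol too low.

Do the two bonds at boron change together or one after the other? The blind forecast that B9-O1 would change before B9-C4 along the path has the numbers leaning in its favour: they put B9-O1 ahead, though not by enough on every measure for a firm call. B9-O1 is half changed at 35% of the stretch of the path in which the bonds change, and B9-C4 is half changed at 43% of that stretch. On the shape of the profile, the blind forecast that the path would run in two stages does not hold: the path runs in one stage.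

B9-O1 and B9-C4 are the bonds to read once more: 98% into the stretch of the path in which the bonds change, the electronic energy at B3LYP-D3(BJ)/def2-SVP in the gas phase stands at 4.4 kcal/mol above the minimum at the reactant end of the path; B9-O1 is 1.40 Å long (bond order 0.95), B9-C4 is 2.67 Å long (0.02). At 98% of that stretch the path is not yet at its end: the energy there lies 13.8 kcal/mol above the minimum at the product end of the path. The step has a reaction energy in electronic energy between the minima at the two ends of the path at B3LYP-D3(BJ)/def2-SVP in the gas phase that comes to -9.4 kcal/mol.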